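What the forecaster could see in this case was limited to the structures, the bonds that change, the level, the medium and the question put to it. It could see no energy, no length, no bond order and no charge from the calculation. The step before it was `CC(=O)[C:8]#[N+:5][O-:6].C[C:2]#[C:9]C(F)F>>CC(=O)[c:8]1[n:5][o:6][c:9](C(F)F)[c:2]1C`.

The step drawn here, read from left to right, is a 1,3-dipolar cycloaddition of a nitrile oxide to an alkyne.

Partner A is `CC(=O)[C:8]#[N+:5][O-:6]`, which bears N5, O6 and C8, and partner B is `C[C:2]#[C:9]C(F)F`, which bears C2 and C9. In partner A, C8 bears the acetyl group and is joined to N5 by a triple bond, while N5 carries a formal plus charge and O6 a formal minus charge. In partner B, C2 bears the methyl group, C9 bears the difluoromethyl group, and a triple bond joins the two. Two bonds form, C8-C2 and O6-C9. The product is a five-membered ring holding C8, N5, O6, C9 and C2.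

The forecaster reasoned that the acetyl group would make C8 electrophilic and would lower the empty orbital of the dipole. It reasoned that the difluoromethyl group would draw electron density from C9. The forecaster judged that the frontier orbital gap should be modest for an electron-poor dipole and a mildly activated alkyne. It assumed that an internal alkyne would react more slowly than a terminal one. It guessed a figure for the barrier from these considerations, counted from the weakly bound complex. The forecaster argued that the carbon-carbon bond should be the more advanced of the two forming bonds, and that the oxygen-carbon bond should remain long. It guessed a length for each. The forecaster concluded that the transition state would be early, since both forming bonds should still lie well beyond their product lengths. It expected the dipole and the alkyne to be only modestly bent and the ring formation to be strongly exergonic.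

Start with the path itself: along the path the bonds change in one stage.

The first question at the saddle point concerns the carbon-carbon contact. The optimised structure has C8-C2 at 2.26 Å at the transition state. The forecast of 2.20 Å for C8-C2 came out 0.06 Å too short, which counts as a hit.

The oxygen-carbon contact comes next, and the same structure has O6-C9 at 2.36 Å. The forecast of 2.50 Å for O6-C9 came out 0.14 Å too long, which counts as a hit.

Once the ring has closed, the structure has C8-C2 at 1.44 Å at the product end of the path and O6-C9 at 1.35 Å.

Lengths alone leave open how much bonding exists at the saddle point, and a definition is needed to go further: the bond orders are of Wiberg's kind, in the IAO basis and the charges are IAO charges, at B3LYP-D3(BJ)/def2-SVP. The two forming bonds stand at a C8-C2 bond order of 0.25 at the transition state and an O6-C9 bond order of 0.17. On the scale of the whole change, C8-C2 has covered 21% of the way to its product bond order, and O6-C9 has covered 15% of the way to its product bond order. On average the two forming bonds stand at 18% of their change in bond order. One further figure compares the two forming bonds, a synchronicity of 0.85 at the transition state. The blind forecast that the transition state would be early holds: the transition state is early.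

Within partner A, the saddle point has an N5-O6 bond order of 1.47 at the transition state and a C8-N5 bond order of 2.05, and within partner B it has a C2-C9 bond order of 2.54.

The orbitals of the separate partners come next: the gap from the HOMO of partner B to the LUMO of partner A at B3LYP-D3(BJ)/def2-SVP, 5.5 eV, is smaller than the gap from the HOMO of partner A to the LUMO of partner B at B3LYP-D3(BJ)/def2-SVP, 7.9 eV. Between the partners at the saddle point, partner A has taken up 0.03 e of charge at the transition state, and partner B has given up 0.03 e of charge at the transition state.

The remaining question is the energy of the step, and its terms need stating: unless something else is named, an energy here is a free energy (harmonic, 1 M) at ωB97M-V/def2-TZVP on geometries from B3LYP-D3(BJ)/def2-SVP in the gas phase, and a barrier is counted from the complex of the two partners. Closing the ring comes with a -72.3 kcal/mol reaction energy in free energy (harmonic, 1 M) between the minima at the two ends of the path at ωB97M-V/def2-TZVP//B3LYP-D3(BJ)/def2-SVP in the gas phase.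

For the climb to the saddle point, several methods can be set side by side. Keeping the structures of the saddle point and of the minima on both sides as B3LYP-D3(BJ)/def2-SVP gave them, the barrier in free energy (harmonic, 1 M) above the complex of the two partners in the gas phase is 20.8 kcal/mol at B3LYP-D3(BJ)/def2-SVP, 23.9 kcal/mol at M06-2X/6-311+G(d,p), 22.6 kcal/mol at M06-2X/6-31G(d), 23.6 kcal/mol at ωB97X-D/def2-SVP and 22.2 kcal/mol at ωB97M-V/def2-TZVP. The blind forecast of 22.0 kcal/mol for the barrier in free energy (harmonic, 1 M) above the complex of the two partners at ωB97M-V/def2-TZVP//B3LYP-D3(BJ)/def2-SVP in the gas phase came out 0.2 kcal/mol too low, which counts as a hit.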